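`C/[N+:7]([CH2-:9])=[CH:8]/C.CO[C:5]#[C:4]C>>CO[C:5]1=[C:4](C)[C@@H:8](C)[N:7](C)[CH2:9]1`

`C=C/[CH:8]=[N+:7](/C)[CH2-:9].CO[C:5]#[C:4]C>>C=C[C@@H:8]1[N:7](C)[CH2:9][C:5](OC)=[C:4]1C`

The pair shown is made of two reactions of a single class: from left to right as drawn, a 1,3-dipolar cycloaddition of an azomethine ylide to an alkyne each time.

One group separates the two drawings: C8 carries a methyl group in the methyl member and a vinyl group in the vinyl member. On the left-hand side of each reaction stand two separate molecules. One is the ylide, with a negative charge drawn on the methylene carbon C9, a positive charge on N7, a methyl group on N7 and a double bond from N7 to C8. The other is the alkyne, with a triple bond between C4 and C5, a methoxy group on C5 and a methyl group on C4. On the right-hand side of each stands one neutral molecule, a ring of five atoms: C4, C5, C9, N7 and C8. Two bonds are new there, C8-C4 and C9-C5, and they close the ring. No pair of atoms loses its bond outright: C8-N7 drops to a single bond, and C4-C5 drops to a double bond inside the ring. The formal charges on N7 and C9 are gone. The changed group sits directly on C8, an atom whose bonds change, on both sides: on the left on the carbon end of the double bond to N7, on the right on the ring carbon bonded to N7 and C4.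

In the solvent model no structure is relaxed again: reactants and products stand as optimised in the gas phase; what is compared throughout is the electronic reaction energy at B3LYP-D3(BJ)/def2-SVP; both reaction energies are defined alike: the difference between the separate, relaxed molecules of the two sides, with the left-hand side subtracted; lower means more negative or less positive, and a lower member is named only where the two differ by more than 1.0 kcal/mol.

The methyl member's reaction energy in the gas phase amounts to -89.5 kcal/mol, the vinyl member's to -83.4 kcal/mol: the methyl member is lower in reaction energy by 6.1 kcal/mol.

In a conductor-like polarizable continuum model of acetonitrile the reaction energy of the methyl member is -86.6 kcal/mol and that of the vinyl member -79.4 kcal/mol; the methyl member's reaction energy is the lower of the two, by 7.2 kcal/mol.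

Subtracting the methyl member's reaction energy from the vinyl member's gives the energy of a formal exchange: the vinyl member's reaction forwards, the methyl member's backwards.

From the gas phase to the conductor-like model of acetonitrile, +2.9 kcal/mol is the shift of the methyl member's reaction energy and +4.0 kcal/mol that of the vinyl member's: the difference goes from +6.1 kcal/mol to +7.2 kcal/mol, a change of 1.1 kcal/mol.

The count for this class covers 545 pairs built from 374 reactions: signs aside, the median is 4.2 kcal/mol for a reaction energy's shift and 0.8 kcal/mol for a difference's change, and 1.5 kcal/mol bounds the change in eight pairs out of ten; a lower member is named in the gas phase in 468 pairs; in the conductor-like model of acetonitrile that member stays lower in 444, gives way in none, and the call is too close in 24; this pair is part of that count.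

Looking ahead to the next pair of this class, no correction is applied: the difference in the gas phase is taken over in the conductor-like model of acetonitrile, and eight times out of ten that misses by 1.5 kcal/mol or less; the lower member stays the lower in 444 of 468 pairs that can be ranked; single reaction energies are shifted at least twice as much, 4.2 kcal/mol against 0.8 kcal/mol in the median; the counts compare one setting with the other and give no verdict on the continuum model.

This pair's own difference changes by 1.1 kcal/mol between the two settings, within the rule's 1.5 kcal/mol; and the methyl member keeps the lower reaction energy from the gas phase to the conductor-like model of acetonitrile.

How often such an estimate holds was counted on some computed cases of the class; for further cases it may hold less often.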